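At the reactant end of the path, every bond stands as drawn on the left of the reaction: `C/[N:3]=[N+:8](\C)[N-:7]c1ccc(F)cc1.Cl[C:5]#[CH:6]>>C[N:3]1[N:8](C)[N:7](c2ccc(F)cc2)[CH:6]=[C:5]1Cl`. One partner is `C/[N:3]=[N+:8](\C)[N-:7]c1ccc(F)cc1`, which holds a chain of three nitrogen atoms. N3 carries a methyl group and is joined by a double bond to N8. N8 stands in the middle of the chain, bonded to both N3 and N7, and carries the other methyl group and the formal positive charge. N7 carries the formal negative charge and the fluorophenyl ring. The other partner is `[CH:6]#[C:5]Cl`, in which C5 bears the chlorine atom, C6 bears the hydrogen atom, and C5-C6 is a triple bond. The drawn product is `C[N:3]1[C:5](Cl)=[CH:6][N:7](c2ccc(F)cc2)[N:8]1C`, which contains a five-membered ring. Its ring atoms are N3, N8, N7, C6 and C5. On the right of the reaction, N3 is bonded to C5 and N7 to C6, so two bonds form. Each of them joins a nitrogen end of the chain to a carbon of the alkyne: N3-C5 to the carbon with chlorine, N7-C6 to the carbon with hydrogen. N3-N8 drops to a single bond, and C5-C6 is drawn as a double bond in the ring. The formal charges on N8 and N7 are absent from the drawn product. The methyl groups stay on N3 and N8, and the fluorophenyl ring stays on N7.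

The step drawn here, read from left to right, is a 1,3-dipolar cycloaddition of an azimine to an alkyne.

The level is B3LYP-D3(BJ)/def2-SVP in the gas phase and the energies are given in electronic energy, unless something else is named; a barrier is counted from the complex of the two partners. By bond order is meant the Wiberg bond order in the IAO basis.

The pairs of atoms to look at are N3 with C5 and N7 with C6. At 1% of the stretch of the path in which the bonds change the electronic energy at B3LYP-D3(BJ)/def2-SVP in the gas phase is 8.4 kcal/mol above the complex of the two partners, with N3-C5 at 2.55 Å (bond order 0.06), N7-C6 at 2.60 Å (0.05).

Where does the transition state lie? The transition state lies at 38% of the stretch of the path in which the bonds change. Judged by how far the bond changes have come, the transition state is early.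

Which lengths and bond orders do N3-C5 and N7-C6 have at the transition state? At 38% of the stretch of the path in which the bonds change the electronic energy at B3LYP-D3(BJ)/def2-SVP in the gas phase is 18.1 kcal/mol above the complex of the two partners, with N3-C5 at 2.08 Å (bond order 0.37), N7-C6 at 2.24 Å (0.29).

How high is the barrier? The calculation gives an 18.1 kcal/mol barrier in electronic energy above the complex of the two partners at B3LYP-D3(BJ)/def2-SVP in the gas phase and, beside it, a 20.2 kcal/mol barrier in electronic energy above the complex of the two partners at ωB97M-V/def2-TZVP//B3LYP-D3(BJ)/def2-SVP in the gas phase. The path has a single stage.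

The bonds to look at next are again N3-C5 and N7-C6. At 97% of the stretch of the path in which the bonds change the electronic energy at B3LYP-D3(BJ)/def2-SVP in the gas phase is 33.5 kcal/mol below the complex of the two partners, with N3-C5 at 1.44 Å (bond order 1.05), N7-C6 at 1.59 Å (0.92). At 97% of that stretch the path is not yet at its end: the energy there lies 13.8 kcal/mol above the minimum at the product end of the path. The calculation finds a reaction energy of -47.3 kcal/mol in electronic energy between the minima at the two ends of the path at B3LYP-D3(BJ)/def2-SVP in the gas phase.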